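Two methyl groups sit on the boron of this adduct, and a methyl group and a cyclobutylmethyl group sit on the carbon on the other side of the oxygen: `C[BH-:1](C)[O+:2]=[C:7](C)CC1CCC1>>C[B:1](C)[O:2][C@H:7](C)CC1CCC1`. The step drawn here, read from left to right, is a hydride shift from boron to carbon in the Lewis adduct of a borane and a carbonyl compound.

The left side is a single molecule, with the ketone and the borane joined through oxygen. B1 has four neighbours: two methyl groups, the hydrogen H1 and O2. It bears a formal negative charge. O2 bears a formal positive charge and stands between B1 and C7, with a double bond to C7. C7 has three neighbours: O2, its methyl group and the methylene carbon of the side chain, and no hydrogen is drawn on it. That methylene links C7 to a saturated carbon ring of four members, which carries no other substituent.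

The chain of atoms that matters runs from H1 through B1 and O2 to C7. H1 leaves boron for carbon: H1-C7 forms and B1-H1 breaks. C7-O2 drops to a single bond. B1-O2 is drawn as a single bond on both sides. No bond of the four-membered ring stands among those that change, and the methyl groups on boron stay where they are.

The product is again a single molecule, now with no formal charges. Its new bond is H1-C7, which makes C7 a stereocentre, drawn with one handedness, and B1 now bears three groups.

Both barriers are electronic energies in the gas phase, counted from the reactant at its lowest located minimum, on geometries from B3LYP-D3(BJ)/def2-SVP. At B3LYP-D3(BJ)/def2-SVP this step's barrier is 13.1 kcal/mol, at ωB97M-V/def2-TZVP 12.1 kcal/mol: a move by -1.0 kcal/mol. The class's own record, 151 steps computed alike: a median move of -1.7 kcal/mol, eight of ten from -2.6 kcal/mol to -0.8 kcal/mol: this step lies inside that span. What to allow for on a next step of this class computed alike: 0.9 kcal/mol around the barrier at B3LYP-D3(BJ)/def2-SVP with the class's median added, as in eight of ten or more of these steps. This step's own sum, 11.4 kcal/mol, misses its barrier at ωB97M-V/def2-TZVP by 0.7 kcal/mol: within the allowance; taken as it is, the barrier at B3LYP-D3(BJ)/def2-SVP misses that at ωB97M-V/def2-TZVP by 1.0 kcal/mol; this step is one of the 151 steps counted.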